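`CCC(=O)c1ccc(-[c:8]2[n:5][s:9][c:6](=O)[o:4]2)s1`

Start with the drawing. The reactant carries a five-membered ring of one oxygen, one nitrogen, one sulfur and two carbons. C8 bears a thiophene ring, and that thiophene carries a ketone. C6 bears a carbonyl oxygen and sits between S9 and O4, while N5 lies between C8 and S9.

As drawn, the step is `CCC(=O)c1ccc(-[c:8]2[n:5][s:9][c:6](=O)[o:4]2)s1>>CCC(=O)c1ccc([C:8]#[N+:5][S-:9])s1.O=[C:6]=[O:4]`. As drawn, from left to right, this step is a loss of carbon dioxide from a 1,3,4-oxathiazol-2-one to a nitrile sulfide. The drawing has C8-O4 and S9-C6 breaking, and C6 leaves with O4 and its carbonyl oxygen.

The forecaster reasoned that the ring would have to give up its delocalization before the stability of carbon dioxide could be felt, and it expected thermal energy to be needed for that. The thiophene ring on C8 with its ketone should ease the climb and steady the product. The forecaster argued that the nitrile sulfide would be a high-energy species. It judged that the cost of making that dipole and of losing ring delocalization would largely offset the energy released by forming carbon dioxide. On electronic energy alone it expected the products to lie under the reactant.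

What follows is electronic energy at ωB97M-V/def2-TZVP on geometries from B3LYP-D3(BJ)/def2-SVP in the gas phase wherever nothing else is named, with each barrier counted from the reactant at its lowest located minimum. How high is the climb? The calculation arrives at a barrier of 44.9 kcal/mol in electronic energy above the reactant at its lowest located minimum at ωB97M-V/def2-TZVP//B3LYP-D3(BJ)/def2-SVP in the gas phase. On the height of that climb, the blind forecast of 31.0 kcal/mol for the barrier in electronic energy above the reactant at its lowest located minimum at ωB97M-V/def2-TZVP//B3LYP-D3(BJ)/def2-SVP in the gas phase lies 13.9 kcal/mol under the calculated value.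

Zero-point energy is the vibrational energy that a molecule keeps even in its lowest state. With that term included, the count stands at a barrier of 42.9 kcal/mol in electronic energy with zero-point energy above the reactant at its lowest located minimum at ωB97M-V/def2-TZVP//B3LYP-D3(BJ)/def2-SVP in the gas phase. Enthalpy comes next, with a barrier of 43.4 kcal/mol in enthalpy above the reactant at its lowest located minimum at ωB97M-V/def2-TZVP//B3LYP-D3(BJ)/def2-SVP in the gas phase. Free energy gives a barrier of 41.5 kcal/mol in free energy (harmonic, 1 atm) above the reactant at its lowest located minimum at ωB97M-V/def2-TZVP//B3LYP-D3(BJ)/def2-SVP in the gas phase. A change of standard state gives a barrier of 41.5 kcal/mol in free energy (harmonic, 1 M) above the reactant at its lowest located minimum at ωB97M-V/def2-TZVP//B3LYP-D3(BJ)/def2-SVP in the gas phase. The treatment of the low modes brings a barrier of 42.1 kcal/mol in free energy (low modes after Grimme, 1 atm) above the reactant at its lowest located minimum at ωB97M-V/def2-TZVP//B3LYP-D3(BJ)/def2-SVP in the gas phase. The same change of standard state then gives a barrier of 42.1 kcal/mol in free energy (low modes after Grimme, 1 M) above the reactant at its lowest located minimum at ωB97M-V/def2-TZVP//B3LYP-D3(BJ)/def2-SVP in the gas phase.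

Where does the count begin? Counted from the path's own end, the same saddle point shows a barrier of 43.2 kcal/mol in electronic energy above the minimum at the reactant end of the path at ωB97M-V/def2-TZVP//B3LYP-D3(BJ)/def2-SVP in the gas phase.

Where does the step lead? The path ends with an 18.2 kcal/mol reaction energy in electronic energy between the minima at the two ends of the path at ωB97M-V/def2-TZVP//B3LYP-D3(BJ)/def2-SVP in the gas phase. The geometry method gives a 7.6 kcal/mol reaction energy in electronic energy between the minima at the two ends of the path at B3LYP-D3(BJ)/def2-SVP in the gas phase. The two products apart give a 22.3 kcal/mol reaction energy in electronic energy between the separate, relaxed molecules of the two sides at ωB97M-V/def2-TZVP//B3LYP-D3(BJ)/def2-SVP in the gas phase. The blind forecast of -3.0 kcal/mol for the reaction energy in electronic energy between the separate, relaxed molecules of the two sides at ωB97M-V/def2-TZVP//B3LYP-D3(BJ)/def2-SVP in the gas phase lies 25.3 kcal/mol under the calculated value.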